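Begin with what the forecaster could see, and what it could not. It had the structures, the bonds that change, the level, the medium and the question put to it; it had no number from the calculation. Here is the step it looked at: `C1COC(/[CH:6]=[CH:7]\[O:3][CH2:1][C:5]#[CH:2])O1>>C1COC([C@H:6]([CH:2]=[C:5]=[CH2:1])[CH:7]=[O:3])O1`. The step drawn here, read from left to right, is a propargyl Claisen-type [3,3]-sigmatropic rearrangement to an allene.

Read the drawing with me. What do you find on the left? A dioxolane ring sits on C6, C6 is double-bonded to C7, and C7 carries O3. O3 is joined to the methylene carbon C1, and C1 is joined to C5, which is triple-bonded to the terminal carbon C2. Which bonds change? C6-C2 forms and O3-C1 breaks. Count around and you pass C6, C7, O3, C1, C5 and C2, a ring of six reacting atoms at the transition state. The drawing also shows the other shifts: C7-O3 rises to a double bond, C6-C7 drops to a single bond, C1-C5 gains double-bond character, and C5-C2 goes from triple to double. On the right you see an aldehyde at C7, an allene running from C2 through C5 to C1, and a new stereocentre at C6.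

What can you reason from this alone? The forecaster reasoned that an alkyne would be a less willing partner for C6 than an alkene. It judged that this would lift the barrier somewhat. It guessed a figure for the barrier on that reasoning. The forecaster expected the carbon-oxygen cleavage to be somewhat more advanced than the carbon-carbon bond formation. The forecaster guessed one distance for the forming C6-C2 and another for the breaking O3-C1. The forecaster concluded that the transition state would be central along the path.

Now turn to the calculation. What kind of path connects the two sides? The path has a single stage. Its saddle point has a single imaginary frequency of 522i cm-1. Of the stretching of the two forming and breaking bonds in the imaginary mode, O3-C1 makes up 61%.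

How high does that saddle point stand? You need the ground rules for energies here: what follows is electronic energy at ωB97M-V/def2-TZVP on geometries from B3LYP-D3(BJ)/def2-SVP in the gas phase wherever nothing else is named, with each barrier counted from the reactant at its lowest located minimum. The climb comes out as a 30.2 kcal/mol barrier in electronic energy above the reactant at its lowest located minimum at ωB97M-V/def2-TZVP//B3LYP-D3(BJ)/def2-SVP in the gas phase. The blind forecast of 30.0 kcal/mol for the barrier in electronic energy above the reactant at its lowest located minimum at ωB97M-V/def2-TZVP//B3LYP-D3(BJ)/def2-SVP in the gas phase came out 0.2 kcal/mol too low, which counts as a hit. Beyond the saddle point, the two sides are related by a reaction energy in electronic energy between the separate, relaxed molecules of the two sides at ωB97M-V/def2-TZVP//B3LYP-D3(BJ)/def2-SVP in the gas phase that comes to -23.8 kcal/mol.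

Next, the two bonds at the centre of the step. Take the forming one. The path ends with a C6-C2 distance of 1.52 Å at the product end of the path, and the saddle point has a C6-C2 distance of 2.20 Å at the transition state. The forecast of 2.25 Å for C6-C2 came out 0.05 Å too long, which counts as a hit. Now the breaking one. The path opens with an O3-C1 distance of 1.42 Å at the reactant end of the path, and the saddle point has an O3-C1 distance of 1.78 Å at the transition state. The forecast of 1.95 Å for O3-C1 came out 0.17 Å too long.

For the rest of the way you need two terms: by bond order is meant the Wiberg bond order in the IAO basis, by charge the IAO charge, at B3LYP-D3(BJ)/def2-SVP. What do the other bonds of the ring look like at the saddle point? The optimised structure has a C7-O3 bond order of 1.34 at the transition state and a C1-C5 bond order of 1.35. Beside those come a C6-C7 bond order of 1.49 and a C5-C2 bond order of 2.45. And the atoms of the breaking bond? For the oxygen you read a charge of -0.32 e on O3 at the reactant end of the path and then a charge of -0.39 e on O3 at the transition state. For the carbon on the other side of that bond you read a charge of -0.05 e on C1 at the reactant end of the path and then a charge of -0.11 e on C1 at the transition state.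

What about the two bonds that define the step? The saddle point has a C6-C2 bond order of 0.32 and an O3-C1 bond order of 0.54. Measured from end to end, C6-C2 stands at 33% of its change in bond order, and O3-C1 stands at 43% of its change in bond order. The two forming and breaking bonds have made 38% of their change in bond order on average. The blind forecast that the transition state would be central does not hold: this is an early transition state.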